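`FC(F)(F)[C:4]#[N+:9][S-:2].FC(F)(F)/[N:3]=[CH:7]/c1ccccc1`

Two bonds have to be made, C4-N3 and S2-C7, in `FC(F)(F)[C:4]#[N+:9][S-:2].FC(F)(F)/[N:3]=[CH:7]/c1ccccc1>>FC(F)(F)[C:4]1=[N:9][S:2][C@H:7](c2ccccc2)[N:3]1C(F)(F)F`. As drawn, from left to right, this step is a 1,3-dipolar cycloaddition of a nitrile sulfide to an imine. No bond has to be broken outright, yet two of the drawn bonds must change. Between C4 and N9 the drawing goes from a triple bond on the left to a double bond on the right. N3-C7 drops to a single bond.

Check the atoms one at a time. C4 carries a trifluoromethyl group on both sides of the arrow. N9 bears the formal positive charge on the left, and S2, at the end of the chain, bears the formal negative charge; on the right both charges are gone. In the imine, N3 carries a second trifluoromethyl group, and C7 holds a hydrogen and a phenyl ring. S2 has to reach C7, and C4 has to reach N3; on the left, these pairs sit in separate molecules. Read along the new bonds, the atoms link up as C4, N9, S2, C7, N3 and back to C4. The product holds a five-membered ring.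

Trust the drawing only for that much: it counts bonds and charges and carries no energies. From here on the calculation has to speak. Unless something else is named, an energy here is an electronic energy at B3LYP-D3(BJ)/def2-SVP in the gas phase, and a barrier is counted from the complex of the two partners. The bond orders are of Wiberg's kind, in the IAO basis. How long are C4-N3 and S2-C7 near the start of the stretch? 2% into the stretch of the path in which the bonds change, the electronic energy at B3LYP-D3(BJ)/def2-SVP in the gas phase stands at 3.8 kcal/mol above the complex of the two partners; C4-N3 is 2.46 Å long (bond order 0.07), S2-C7 is 3.09 Å long (0.07).

Now the saddle point itself. Where does the transition state lie? The transition state lies at 26% of the stretch of the path in which the bonds change. And how high does it stand? The climb to it comes to a barrier of 7.2 kcal/mol in electronic energy above the complex of the two partners at B3LYP-D3(BJ)/def2-SVP in the gas phase, set beside a barrier of 10.0 kcal/mol in electronic energy above the complex of the two partners at ωB97M-V/def2-TZVP//B3LYP-D3(BJ)/def2-SVP in the gas phase. How much of their change in bond order have the two forming bonds made there? The two forming bonds have made 25% of their change in bond order at the transition state, on average: by that measure (under 40% early, over 60% late) it is early; where it lies on the way, in per cent of the stretch, is another measure. The path runs in one stage.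

A sceptic wants C4-N3 and S2-C7 measured once more. Near the close of the stretch, how long are they? 98% into the stretch of the path in which the bonds change, the electronic energy at B3LYP-D3(BJ)/def2-SVP in the gas phase stands at 25.3 kcal/mol below the complex of the two partners; C4-N3 is 1.44 Å long (bond order 0.99), S2-C7 is 1.91 Å long (0.89). The point at 98% of that stretch is not the path's end: its energy stands 4.2 kcal/mol above the minimum at the product end of the path. The step has a reaction energy in electronic energy between the minima at the two ends of the path at B3LYP-D3(BJ)/def2-SVP in the gas phase that comes to -29.5 kcal/mol. This step's reaction energy is better taken from ωB97M-V/def2-TZVP, which on the same geometries gives -38.6 kcal/mol.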